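`COC(=O)O[C:2]1=[CH:5][C@H:4]([B:8]2OCCO2)[CH:7]=[CH:3]1`

B8-C7 has to form and B8-C4 has to break; the step as drawn is `COC(=O)O[C:2]1=[CH:5][C@H:4]([B:8]2OCCO2)[CH:7]=[CH:3]1>>COC(=O)O[C:2]1=[CH:3][C@@H:7]([B:8]2OCCO2)[CH:4]=[CH:5]1`. What do the labelled structures show? The five-membered ring runs C2, C5, C4, C7, C3, and C4 and C7 are neighbours in it. B8 stands on C4 in the reactant and on C7 in the product. C2 carries the oxygen of the carbonate group on both sides. The double bonds have to move as well. C2-C5 drops to a single bond, and C7-C3 drops to a single bond. C4-C5 rises to a double bond, and C3-C2 rises to a double bond. The step drawn here, read from left to right, is a [1,5]-sigmatropic shift of a boryl group around a cyclopentadiene ring. The two sides of this step are mirror images of one molecule, which a drawing without stereo marks does not show: the step is degenerate.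

The saddle point and the minima on both sides were optimised at B3LYP-D3(BJ)/def2-SVP, and every other level is a single point on those structures. A sceptic has three things to ask. How high is the saddle point at the level of the geometries? What does each other level give on the same structures? And how large is each shift between them?

Every energy needs its terms: the setting, unless another is named: electronic energy, B3LYP-D3(BJ)/def2-SVP, the gas phase, with a barrier measured from the reactant at its lowest located minimum. What height does the saddle point have on those terms? The calculation finds a barrier that comes to 14.4 kcal/mol in electronic energy above the reactant at its lowest located minimum at B3LYP-D3(BJ)/def2-SVP in the gas phase. What does the next level give? The same structures carry a barrier that comes to 14.8 kcal/mol in electronic energy above the reactant at its lowest located minimum at B3LYP/def2-SVP//B3LYP-D3(BJ)/def2-SVP in the gas phase. What comes of a change of basis set? Here the step shows a barrier that comes to 14.9 kcal/mol in electronic energy above the reactant at its lowest located minimum at B3LYP-D3(BJ)/6-31G(d)//B3LYP-D3(BJ)/def2-SVP in the gas phase. Another functional enters next, and on these structures the calculation returns a barrier that comes to 13.7 kcal/mol in electronic energy above the reactant at its lowest located minimum at M06-2X/6-311+G(d,p)//B3LYP-D3(BJ)/def2-SVP in the gas phase. Its second basis set brings a barrier that comes to 13.5 kcal/mol in electronic energy above the reactant at its lowest located minimum at M06-2X/def2-TZVP//B3LYP-D3(BJ)/def2-SVP in the gas phase.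

What separates the two ends of the step? At the level of the geometries the calculation has a reaction energy of 0.0 kcal/mol in electronic energy between the reactant and the product, each at its lowest located minimum at B3LYP-D3(BJ)/def2-SVP in the gas phase. The last of the single points gives a reaction energy of 0.0 kcal/mol in electronic energy between the reactant and the product, each at its lowest located minimum at M06-2X/def2-TZVP//B3LYP-D3(BJ)/def2-SVP in the gas phase.

One question remains: how far does each barrier lie from the value at the level of the geometries? Take the levels in the same order. For the first pair, from B3LYP-D3(BJ)/def2-SVP to B3LYP/def2-SVP//B3LYP-D3(BJ)/def2-SVP the barrier, counted from the reactant at its lowest located minimum, moves by 0.4 kcal/mol: the two values count as about the same; both barriers are in electronic energy in the gas phase. In the second comparison, from B3LYP-D3(BJ)/def2-SVP to B3LYP-D3(BJ)/6-31G(d)//B3LYP-D3(BJ)/def2-SVP the barrier, counted from the reactant at its lowest located minimum, moves by 0.5 kcal/mol: the two values count as about the same; both barriers are in electronic energy in the gas phase. With the third, from B3LYP-D3(BJ)/def2-SVP to M06-2X/6-311+G(d,p)//B3LYP-D3(BJ)/def2-SVP the barrier, counted from the reactant at its lowest located minimum, moves by 0.7 kcal/mol: the two values count as about the same; both barriers are in electronic energy in the gas phase. And for the fourth, from B3LYP-D3(BJ)/def2-SVP to M06-2X/def2-TZVP//B3LYP-D3(BJ)/def2-SVP the barrier, counted from the reactant at its lowest located minimum, moves by 0.9 kcal/mol: the two values count as about the same; both barriers are in electronic energy in the gas phase.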